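The forecaster thought at once of a cycloaddition in which the dipole would add across the ring double bond in a single event. I retell that reasoning before I look at any number.

What is drawn comes first. Partner A is `C[C:5]#[N+:4][O-:7]`, which bears N4, C5 and O7, and partner B is `COC(=O)[C:3]1=[CH:2]CCC1=O`, which bears C2 and C3. The whole change is `C[C:5]#[N+:4][O-:7].COC(=O)[C:3]1=[CH:2]CCC1=O>>COC(=O)[C@:3]12C(=O)CC[C@H:2]1[C:5](C)=[N:4][O:7]2`. Two bonds form: C5-C2 forms and O7-C3 forms. A new ring of five atoms closes onto the cyclopentanone ring. C3 bears the ester group and is bonded to the ketone carbon. C2 bears one hydrogen. C5 bears a methyl group.

Now the expectations. The forecaster mistook the carbon end of the dipole for its nucleophilic end, which in a nitrile oxide is the oxygen. From that mistaken premise it reasoned that the oxygen end would be the weaker nucleophile. The forecaster pictured C2 as the more open carbon, so it expected the carbon-carbon contact to be the tighter one at the saddle point. The forecaster argued that C3 would become a quaternary carbon between ester and ketone, so the oxygen contact should trail with a longer distance. The forecaster judged that both contacts would still be remote from their final lengths, and it expected the ring carbons to be only partly pyramidal. From this it concluded that the transition state should be early. For the barrier, the forecaster assumed a cost for bringing two molecules into one. It thought that the acceptor groups on the alkene would ease the electronic part, and that the small methyl group would do no harm. It expected the substituted C3 end to give some of that gain back. The guess should therefore land in a middling range.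

I move on to the calculation. Geometry comes before energy. The reacting atoms form a ring of five atoms at the saddle point, with a carbonyl group s-cis to the reacting double bond beside it, and the optimised structure has a single imaginary frequency of 440i cm-1. I take the carbon-carbon contact. The saddle point shows a C5-C2 distance of 2.07 Å at the transition state. On this contact, the forecast of 2.15 Å for C5-C2 was 0.08 Å too long, which counts as a hit. For scale, the finished bond has a C5-C2 distance of 1.51 Å at the product end of the path.

Then the oxygen contact. Here I find an O7-C3 distance of 2.42 Å at the transition state. The forecast of 2.45 Å for O7-C3 was 0.03 Å too long, which counts as a hit. The closed ring ends with an O7-C3 distance of 1.45 Å at the product end of the path.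

How far have the two bonds come? I need a convention: by bond order is meant the Wiberg bond order in the IAO basis, by charge the IAO charge, at B3LYP-D3(BJ)/def2-SVP. By that count, C5-C2 has made 37% of its change in bond order at the transition state, and O7-C3 has made 18% of its change in bond order. I note the mean too: the two forming bonds have made 28% of their change in bond order on average. As to where the saddle point lies on the path, the blind forecast that the transition state would be early holds: this is an early transition state.

What moves in the imaginary mode? Of the stretching of the two forming bonds in the imaginary mode, C5-C2 makes up 81%. And the sequence: along the path C5-C2 changes before O7-C3, while along the path the bonds change in one stage.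

Is charge handed over? Partner A has given up 0.08 e of charge at the transition state. The orbitals point the same way, because the gap from the HOMO of partner B to the LUMO of partner A at B3LYP-D3(BJ)/def2-SVP, 7.5 eV, is larger than the gap from the HOMO of partner A to the LUMO of partner B at B3LYP-D3(BJ)/def2-SVP, 4.9 eV.

Now energy. I fix the convention: barriers are counted from the separated molecules; unless something else is named they are given in free energy (low modes after Grimme, 1 M), in the gas phase, at ωB97X-D/def2-TZVP//B3LYP-D3(BJ)/def2-SVP. I split the electronic part. The 17.6 kcal/mol of electronic energy to distort partner A, the 6.6 kcal/mol of electronic energy to distort partner B and the electronic interaction energy of -17.7 kcal/mol between them add up to the barrier of 6.5 kcal/mol in electronic energy above the separated molecules at B3LYP-D3(BJ)/def2-SVP in the gas phase. I check the thermodynamic side as well, which is a reaction energy in free energy (low modes after Grimme, 1 M) between the separate, relaxed molecules of the two sides at ωB97X-D/def2-TZVP//B3LYP-D3(BJ)/def2-SVP in the gas phase that comes to -21.5 kcal/mol.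

Last question: how high is the climb? The calculation arrives at a 25.7 kcal/mol barrier in free energy (low modes after Grimme, 1 M) above the separated molecules at ωB97X-D/def2-TZVP//B3LYP-D3(BJ)/def2-SVP in the gas phase. Against that number, the blind forecast of 24.0 kcal/mol for the barrier in free energy (low modes after Grimme, 1 M) above the separated molecules at ωB97X-D/def2-TZVP//B3LYP-D3(BJ)/def2-SVP in the gas phase was 1.7 kcal/mol too low, which counts as a hit.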